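How high is the barrier of this ring closure, and how far does that number depend on the level of theory?

Let us begin with the drawing: `Brc1ccc([C:9](/[CH:4]=[CH:1]\[CH:3]=[CH2:10])=[CH:7]/[CH:2]=[CH2:8])cc1>>Brc1ccc([C:9]2=[CH:4]/[CH:1]=[CH:3]\[CH2:10][CH2:8]/[CH:2]=[CH:7]\2)cc1`. The two atoms that bond, C10 and C8, are the methylene ends of the chain, and each carries two hydrogens. Their neighbours, C3 and C2, each carry one hydrogen. The one substituent stands on C9, a benzene ring with a bromine atom para to the chain. C9 lies three bonds from C8 and four bonds from C10. C10-C8 forms, and a ring of eight carbons closes with C9 as one of its members. In the drawing, C10-C3, C1-C4, C9-C7 and C2-C8 drop to single bonds, while C3-C1, C4-C9 and C7-C2 rise to double bonds.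

As drawn, from left to right, this step is an 8 pi electrocyclic ring closure of an octatetraene. The barrier is counted from the lowest conformer of the tetraene; the reactant end of the computed path is a coiled form of the chain that lies above that conformer, so a height counted from that end is smaller and is not the barrier of the reaction.

The saddle point and the minima on both sides were optimised at B3LYP-D3(BJ)/def2-SVP, and each other level here is a single point on those structures. For all that comes now, energies are given in electronic energy at B3LYP-D3(BJ)/def2-SVP in the gas phase and a barrier is counted from the reactant at its lowest located minimum, unless something else is named. What does a change of level do to the barrier, and what height stands at each level?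

Begin with the two levels that stay in the family of the geometry's own level. Set against B3LYP-D3(BJ)/def2-SVP, B3LYP/6-31G(d)//B3LYP-D3(BJ)/def2-SVP raises the barrier, counted from the reactant at its lowest located minimum, by 1.6 kcal/mol; both barriers are in electronic energy in the gas phase. For its partner in that family, set against B3LYP-D3(BJ)/def2-SVP, B3LYP-D3(BJ)/6-31G(d)//B3LYP-D3(BJ)/def2-SVP moves the barrier, counted from the reactant at its lowest located minimum, by 0.5 kcal/mol: the two values count as about the same; both barriers are in electronic energy in the gas phase. Next come the levels named for other functionals. Taking the first of them, set against B3LYP-D3(BJ)/def2-SVP, M06-2X/def2-TZVP//B3LYP-D3(BJ)/def2-SVP raises the barrier, counted from the reactant at its lowest located minimum, by 3.2 kcal/mol; both barriers are in electronic energy in the gas phase. On to the next name, set against B3LYP-D3(BJ)/def2-SVP, PBE0-D3(BJ)/def2-TZVP//B3LYP-D3(BJ)/def2-SVP moves the barrier, counted from the reactant at its lowest located minimum, by 0.2 kcal/mol: the two values count as about the same; both barriers are in electronic energy in the gas phase. The last in the line is a level with the geometry's own basis set, and for it, set against B3LYP-D3(BJ)/def2-SVP, ωB97X-D/def2-SVP//B3LYP-D3(BJ)/def2-SVP raises the barrier, counted from the reactant at its lowest located minimum, by 2.3 kcal/mol; both barriers are in electronic energy in the gas phase.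

Now for the heights themselves, in the same order and with the geometry's own level at the head: one set of structures, the saddle point and the minima on both sides as optimised at B3LYP-D3(BJ)/def2-SVP, gives a barrier in electronic energy above the reactant at its lowest located minimum in the gas phase of 12.6 kcal/mol at B3LYP-D3(BJ)/def2-SVP, 14.2 kcal/mol at B3LYP/6-31G(d), 12.1 kcal/mol at B3LYP-D3(BJ)/6-31G(d), 15.8 kcal/mol at M06-2X/def2-TZVP, 12.4 kcal/mol at PBE0-D3(BJ)/def2-TZVP and 14.9 kcal/mol at ωB97X-D/def2-SVP.

A separate question remains: what lies between the open chain and the eight-membered ring at each level? The geometry's own level has a reaction energy that comes to -14.2 kcal/mol in electronic energy between the reactant and the product, each at its lowest located minimum at B3LYP-D3(BJ)/def2-SVP in the gas phase. The next in the line has a reaction energy that comes to -12.6 kcal/mol in electronic energy between the reactant and the product, each at its lowest located minimum at B3LYP/6-31G(d)//B3LYP-D3(BJ)/def2-SVP in the gas phase. Its partner in the family has a reaction energy that comes to -14.0 kcal/mol in electronic energy between the reactant and the product, each at its lowest located minimum at B3LYP-D3(BJ)/6-31G(d)//B3LYP-D3(BJ)/def2-SVP in the gas phase. Then comes a reaction energy that comes to -15.2 kcal/mol in electronic energy between the reactant and the product, each at its lowest located minimum at M06-2X/def2-TZVP//B3LYP-D3(BJ)/def2-SVP in the gas phase. Beside it stands a reaction energy that comes to -16.8 kcal/mol in electronic energy between the reactant and the product, each at its lowest located minimum at PBE0-D3(BJ)/def2-TZVP//B3LYP-D3(BJ)/def2-SVP in the gas phase. The line closes with a reaction energy that comes to -19.7 kcal/mol in electronic energy between the reactant and the product, each at its lowest located minimum at ωB97X-D/def2-SVP//B3LYP-D3(BJ)/def2-SVP in the gas phase.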